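Every bond stays put across this step: the same atoms are joined at start and end, and the two drawings are identical. `[OH:8][C@H:1]1[C@@H:9]([O:10][C@@H:11]([C@@H:5]([OH:2])[C@@H:4]1[OH:6])[CH2:3]OC(=O)c1cc(c(c(c1)O)O)O)[O:12]/C=C(\C(O)=O)C` Reading it off, the ring runs C9-C1-C4-C5-C11-O10 and holds a single oxygen, O10, between C11 and C9. C9 carries O12, which leads out to an acrylic acid fragment with a methyl group on its alkene. C1, C4 and C5 each carry a hydroxyl, through O8, O6 and O2, and C11 carries C3, the methylene that links the ring to a galloyl ester. The benzene ring of that ester carries its own hydroxyls and lies outside the moving part, which is made up of the sugar ring atoms alone. The motion is a tetrahydropyran ring moving out of its chair. From the chair the ring moves to a twist-boat. The chair is the one in which O12 on C9 is equatorial, O8 on C1 is equatorial, O6 on C4 is equatorial, O2 on C5 is equatorial and C3 on C11 is equatorial. The neural network potential OrbMol v2 produced the energies and geometries.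

The forecaster read the starting chair as the comfortable all-equatorial sugar arrangement, with nothing strained to release early on. The way to the twist-boat, it reasoned, had to cross a half-chair-like or envelope region where torsions about several ring bonds came nearly eclipsed, and that passage set the basic cost of the parent ring. The hydroxyls O8, O6 and O2 were taken to form a weak chain of neighbouring hydrogen bonds, and disturbing that chain, along with eclipsing the vicinal oxygens on C1, C4 and C5, was thought to add some cost, partly repaid by new contacts. At the other end, the forecaster judged that O10 made little torsional demand and that O12, drifting toward an axial-like position, gained a little stabilisation from the ring oxygen that softened the top. The galloyl ester was treated as flexible and remote, able to swing and keep contacts with the hydroxyls yet adding little directly. Its overall call was a barrier slightly above that of the parent ring, with the lost hydrogen bonding outweighing the relief at C9.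

Now for what came out of the calculation. The potential approximates ωB97M-V/def2-TZVPD. C5-O2 turns as well on the way. Gas-phase electronic energy is meant, counted from the first minimum, where nothing else is named. The ring pays a 5.4 kcal/mol barrier in electronic energy. The path started from a single initial conformer. On the barrier in electronic energy the forecaster offered 11.5 kcal/mol, which is 6.1 kcal/mol too high. With thermal terms added, the same step carries a free energy barrier of 5.7 kcal/mol at 298 K (low modes treated after Grimme). End minus start comes to 0.5 kcal/mol in electronic energy, and the two count as level. In free energy at 298 K, the end minus the start is 0.9 kcal/mol. The ring's puckering amplitude reads 0.54 Å at the top of the barrier, against 0.58 Å in the chair and 0.73 Å in the twist-boat. The inverted chair lies beyond this step and was left out.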